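The question is how high the barrier of the reaction `O=[C:5](O)[NH2:3].[H]/N=[N:9]\[CH:8]=O>>[H]/N=[N:9]\[C:5](=O)O.O=[CH:8][NH2:3]` lies, how long its two breaking bonds are at the transition state, and where on the path that transition state stands.

A forecaster working blind could see the structures, the bonds that change, the level of theory and the medium; it could see no number of the calculation, neither an energy nor a length nor a bond order. Partner A is `[NH2:3][C:5](=O)O`, which bears N3 and C5, and partner B is `[H]/N=[N:9]\[CH:8]=O`, which bears C8 and N9. In partner A, C5 carries a carbonyl oxygen, a hydroxyl group and the amino nitrogen N3. In partner B, C8 carries a carbonyl oxygen, one hydrogen and N9, and N9 is doubly bonded to a second nitrogen that bears a hydrogen. Four bonds change: C5-N9 and N3-C8 form, and C5-N3 and C8-N9 break. C5 passes from N3 to N9, and C8 passes from N9 to N3. The products are `[H]/N=[N:9]\[C:5](=O)O`, with C5 on N9, and `[NH2:3][CH:8]=O`, with C8 on N3. At the transition state the reacting atoms C5, N3, C8 and N9 form a ring of four atoms.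

The forecaster reasoned that the step would be a single exchange across this cyclic array. It reasoned that such an array should be costly, because the forming and breaking bonds would have to line up at close to right angles. The forecaster thought that the nitrogen lone pairs and the carbonyl pi systems would be partly decoupled as the sigma bonds shift. The forecaster concluded with one figure for the barrier above the separated molecules. The forecaster expected the exchange to be close to neutral in energy. It reasoned that the amide group of one product would gain a little, and that the other product would give up some conjugation. The forecaster reasoned that a near-neutral exchange in a symmetric array should have a central transition state. The forecaster expected C5-N3 and C8-N9 to be stretched to similar values. It reasoned that C8-N9 should be the weaker bond and should break a little further, and that C5-N3 should stay a little shorter.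

Take C5-N3. The computed path has C5-N3 measuring 1.37 Å at the reactant end of the path and C5-N3 measuring 1.55 Å at the transition state. The forecast of 1.90 Å for C5-N3 was 0.35 Å too long.

On the side of partner B, the optimised structures give C8-N9 measuring 1.48 Å at the reactant end of the path and C8-N9 measuring 2.37 Å at the transition state. On this bond, the forecast of 1.95 Å for C8-N9 was 0.42 Å too short. Set side by side, C8-N9 at the transition state, 2.37 Å, is longer than C5-N3, 1.55 Å.

The saddle point also shows the new bonds, with C5-N9 measuring 2.05 Å at the transition state and N3-C8 measuring 1.52 Å. Their end values are C5-N9 measuring 1.42 Å at the product end of the path and N3-C8 measuring 1.34 Å.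

Now the bonding itself. Bond orders are Wiberg bond orders in the IAO basis and charges are IAO charges, at B3LYP-D3(BJ)/def2-SVP. The saddle point carries a C5-N9 bond order of 0.36 at the transition state and an N3-C8 bond order of 0.82 in the new bonds. Beside them stand a C5-N3 bond order of 0.74 and a C8-N9 bond order of 0.16. As shares of the whole change, C5-N3 stands at 36% of its change in bond order, and C8-N9 stands at 83% of its change in bond order. For the new bonds, C5-N9 stands at 35% of its change in bond order, and N3-C8 stands at 62% of its change in bond order. The four forming and breaking bonds have made 54% of their change in bond order on average. The blind forecast that the transition state would be central holds: this is a central transition state.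

As for the sequence, along the path C8-N9 changes before C5-N9, and along the path N3-C8 changes before C5-N3. Along the path C5-N9 and C5-N3 change together.

Between the partners, the gap from the HOMO of partner A to the LUMO of partner B at B3LYP-D3(BJ)/def2-SVP, 4.2 eV, is smaller than the gap from the HOMO of partner B to the LUMO of partner A at B3LYP-D3(BJ)/def2-SVP, 8.3 eV. In the charges, partner A has given up 0.22 e of charge at the transition state, and partner B has taken up 0.22 e of charge at the transition state. The amino nitrogen has -0.51 e on N3 at the reactant end of the path and -0.29 e on N3 at the transition state. N9 has -0.14 e on N9 at the reactant end of the path and -0.24 e on N9 at the transition state.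

The energies remain. What follows is electronic energy at ωB97M-V/def2-TZVP on geometries from B3LYP-D3(BJ)/def2-SVP in the gas phase wherever nothing else is named, with each barrier counted from the separated molecules. The calculation assigns the step a reaction energy of -2.1 kcal/mol in electronic energy between the separate, relaxed molecules of the two sides at ωB97M-V/def2-TZVP//B3LYP-D3(BJ)/def2-SVP in the gas phase. On the height of the saddle point, keeping the structures of the saddle point and of the minima on both sides as B3LYP-D3(BJ)/def2-SVP gave them, the barrier in electronic energy above the separated molecules in the gas phase is 52.8 kcal/mol at B3LYP-D3(BJ)/def2-SVP, 59.6 kcal/mol at M06-2X/def2-TZVP and 60.8 kcal/mol at ωB97M-V/def2-TZVP. The blind forecast of 45.0 kcal/mol for the barrier in electronic energy above the separated molecules at ωB97M-V/def2-TZVP//B3LYP-D3(BJ)/def2-SVP in the gas phase was 15.8 kcal/mol too low.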